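How far does the barrier of this one step differ from level to level of theory?

Let us begin with the reaction as drawn, `C[N+:4](=[CH2:9])[N-:1]C(=O)c1ccccc1.CO[C:8]#[CH:5]>>CO[C:8]1=[CH:5][CH2:9][N:4](C)[N:1]1C(=O)c1ccccc1`, and look at what sits on the reacting atoms. In the left-hand molecule, N4 carries a formal positive charge and a methyl group, and it is doubly bonded to the methylene carbon C9. Its neighbour N1 carries a formal negative charge and the benzoyl group. In the alkyne, C8 carries the methoxy group and C5 carries a hydrogen. Now read the right-hand side. C9-C5 and N1-C8 are new bonds, C9-N4 drops to a single bond, and C5-C8 drops to a double bond. The product has a five-membered ring made of N1, N4, C9, C5 and C8.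

The step drawn here, read from left to right, is a 1,3-dipolar cycloaddition of an azomethine imine to an alkyne.

The saddle point of this step and the minima on both sides were optimised at B3LYP-D3(BJ)/def2-SVP, and every other level here is a single point on those geometries. Here the level is B3LYP-D3(BJ)/def2-SVP in the gas phase, energies are told in electronic energy and a barrier is measured from the separated molecules, save where something else is named. What does going to another level do to the barrier, and by how much?

Take first the levels that share the basis set of the geometry's own level, one functional after another. In electronic energy in the gas phase, the change from B3LYP-D3(BJ)/def2-SVP to B3LYP/def2-SVP//B3LYP-D3(BJ)/def2-SVP raises the barrier, counted from the separated molecules, by 9.1 kcal/mol. Next in line, in electronic energy in the gas phase, the change from B3LYP-D3(BJ)/def2-SVP to PBE0-D3(BJ)/def2-SVP//B3LYP-D3(BJ)/def2-SVP moves the barrier, counted from the separated molecules, by 0.8 kcal/mol: the two values count as about the same. The third of this group brings us to this: in electronic energy in the gas phase, the change from B3LYP-D3(BJ)/def2-SVP to ωB97X-D/def2-SVP//B3LYP-D3(BJ)/def2-SVP raises the barrier, counted from the separated molecules, by 2.6 kcal/mol.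

Two levels remain, and they share another basis set. For the first of them, in electronic energy in the gas phase, the change from B3LYP-D3(BJ)/def2-SVP to B3LYP/6-31G(d)//B3LYP-D3(BJ)/def2-SVP raises the barrier, counted from the separated molecules, by 7.2 kcal/mol (this shift includes the effect of dropping the dispersion correction). For the second, in electronic energy in the gas phase, the change from B3LYP-D3(BJ)/def2-SVP to M06-2X/6-31G(d)//B3LYP-D3(BJ)/def2-SVP raises the barrier, counted from the separated molecules, by 2.0 kcal/mol.

So what are the barriers themselves? The geometry's own level has a barrier of 3.4 kcal/mol at B3LYP-D3(BJ)/def2-SVP in the gas phase, in electronic energy, above the separated molecules. In the same order as before, the list goes on with a barrier of 12.5 kcal/mol at B3LYP/def2-SVP//B3LYP-D3(BJ)/def2-SVP in the gas phase, in electronic energy, above the separated molecules. Then comes a barrier of 2.6 kcal/mol at PBE0-D3(BJ)/def2-SVP//B3LYP-D3(BJ)/def2-SVP in the gas phase, in electronic energy, above the separated molecules. The third level of the group has a barrier of 6.0 kcal/mol at ωB97X-D/def2-SVP//B3LYP-D3(BJ)/def2-SVP in the gas phase, in electronic energy, above the separated molecules. On the other basis set we meet a barrier of 10.6 kcal/mol at B3LYP/6-31G(d)//B3LYP-D3(BJ)/def2-SVP in the gas phase, in electronic energy, above the separated molecules. The list closes with a barrier of 5.4 kcal/mol at M06-2X/6-31G(d)//B3LYP-D3(BJ)/def2-SVP in the gas phase, in electronic energy, above the separated molecules.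

What about the whole step, from the separate molecules to the ring? The geometry's own level has a reaction energy of -65.9 kcal/mol at B3LYP-D3(BJ)/def2-SVP in the gas phase, in electronic energy, between the separate, relaxed molecules of the two sides. Taking the levels in the same order, we start with a reaction energy of -57.3 kcal/mol at B3LYP/def2-SVP//B3LYP-D3(BJ)/def2-SVP in the gas phase, in electronic energy, between the separate, relaxed molecules of the two sides. Then comes a reaction energy of -74.9 kcal/mol at PBE0-D3(BJ)/def2-SVP//B3LYP-D3(BJ)/def2-SVP in the gas phase, in electronic energy, between the separate, relaxed molecules of the two sides. The third level of the group has a reaction energy of -72.6 kcal/mol at ωB97X-D/def2-SVP//B3LYP-D3(BJ)/def2-SVP in the gas phase, in electronic energy, between the separate, relaxed molecules of the two sides. On the other basis set we meet a reaction energy of -58.0 kcal/mol at B3LYP/6-31G(d)//B3LYP-D3(BJ)/def2-SVP in the gas phase, in electronic energy, between the separate, relaxed molecules of the two sides. The list closes with a reaction energy of -69.4 kcal/mol at M06-2X/6-31G(d)//B3LYP-D3(BJ)/def2-SVP in the gas phase, in electronic energy, between the separate, relaxed molecules of the two sides. Outside that comparison, ωB97M-V/def2-TZVP, which benchmarks usually find more accurate, gives this step a barrier of 8.5 kcal/mol and a reaction energy of -66.4 kcal/mol on the same geometries.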